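`COC[C@:6]1(F)[CH:2]=[CH:4][C:9]1=O`

Notes on a small ring with one busy carbon.

Start at C6. It carries a fluorine and a methoxymethyl group, and it has two ring neighbours: C2, which bears one hydrogen, and C9, the carbonyl carbon. C4 also bears one hydrogen and sits between C2 and C9. C2 and C4 share the ring's double bond. The oxygen of the methoxymethyl group is one methylene away from C6, so that group stays off the ring. The ring in the reactant has four atoms, all of them carbon. C6 is a stereocentre as drawn, with four different groups on it.

The step as drawn is `COC[C@:6]1(F)[CH:2]=[CH:4][C:9]1=O>>COC/[C:6](F)=[CH:2]/[CH:4]=[C:9]=O`. The step drawn here, read from left to right, is an electrocyclic ring opening of a cyclobutenone to a vinylketene.

Now compare the two sides. C9-C6 breaks; no other bond on the list breaks, and none forms. C9-C4 rises to a double bond. C2-C6 rises to a double bond. C4-C2 drops to a single bond. On the right the ring is gone, and the four former ring carbons make an open chain running C6, C2, C4, C9. The oxygen stays on C9, which is the central carbon of the ketene. C6 keeps its fluorine and its methoxymethyl group, but it has three neighbours on the right where it had four on the left.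

The forecaster reasoned that the opening would be concerted with no intermediate. It expected a single transition state and a path in one stage. The forecaster reasoned that the product would not be greatly downhill, so the transition state should lie near the middle of the path. The forecaster judged that the fluorine on C6 and the opening of the ring should keep the barrier moderate.

Now the path, from the reactant end. What I want from it: where the saddle point falls, how high the barrier is, and what the breaking bond looks like on each side of it. Barriers are counted from the minimum at the reactant end of the path; unless something else is named they are given in electronic energy, in the gas phase, at B3LYP-D3(BJ)/def2-SVP. Also, the bond orders are of Wiberg's kind, in the IAO basis and the charges are IAO charges.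

The thing to look at in the molecule is the distance between C9 and C6, along with the bond order that goes with it. In the calculation, at 25% of the stretch of the path in which the bonds change the electronic energy at B3LYP-D3(BJ)/def2-SVP in the gas phase is 17.1 kcal/mol above the minimum at the reactant end of the path, with C9-C6 at 1.82 Å (bond order 0.75).

Next, the saddle point. Where does the transition state lie? The transition state lies at 61% of the stretch of the path in which the bonds change. And where does C9-C6 stand in its own change? C9-C6 reaches half of its change at 55% of that stretch. As for the character of the saddle point, the blind forecast that the transition state would be central holds: judged by how far the bond changes have come, the transition state is central.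

How high is it? The climb to the saddle point comes out as a 31.9 kcal/mol barrier in electronic energy above the minimum at the reactant end of the path at B3LYP-D3(BJ)/def2-SVP in the gas phase. Beside that figure stands a 35.8 kcal/mol barrier in electronic energy above the minimum at the reactant end of the path at ωB97M-V/def2-TZVP//B3LYP-D3(BJ)/def2-SVP in the gas phase. On the height, the blind forecast of 30.0 kcal/mol for the barrier in electronic energy above the minimum at the reactant end of the path at B3LYP-D3(BJ)/def2-SVP in the gas phase lies 1.9 kcal/mol under the calculated value and counts as a hit. The blind forecast that the path would run in one stage holds: the path runs in one stage.

Beyond the saddle point, the same distance between C9 and C6 is the thing to read. At 95% of the stretch of the path in which the bonds change the electronic energy at B3LYP-D3(BJ)/def2-SVP in the gas phase is 19.7 kcal/mol above the minimum at the reactant end of the path, with C9-C6 at 2.40 Å (bond order 0.12). The point at 95% of that stretch is not the path's end: its energy stands 28.6 kcal/mol above the minimum at the product end of the path. The step as a whole has a reaction energy in electronic energy between the minima at the two ends of the path at B3LYP-D3(BJ)/def2-SVP in the gas phase that comes to -8.9 kcal/mol.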